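The question is which bonds change in the step `COc1ccccc1[CH2:5][CH2:7][S@@:8](C)=[O:1]>>COc1ccccc1[CH:5]=[CH2:7].C[S:8][OH:1]`, and what sits at its reacting atoms.

The step drawn here, read from left to right, is a sulfoxide syn elimination.

C5 carries the aromatic ring, and a methoxy group stands on the ring carbon next to the one bonded to C5. C5 also bears H5 and one further hydrogen, and it is joined to C7, a methylene carbon. C7 is bonded to S8, which carries a methyl group and O1, the latter drawn with a double bond. The configuration at S8 is specified in the reactant. H5 passes from C5 to O1: H5-C5 breaks and H5-O1 forms. C7-S8 breaks, which parts the sulfur fragment from the carbon chain. C5-C7 rises to a double bond, and this gives the aryl alkene, with C7 as its terminal methylene. S8 and O1 are drawn with a single bond in the other product, a sulfenic acid that carries the methyl group on S8 and the former H5 on O1. That product has no stereocentre at S8.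

A solvent model enters by single points alone, on the geometries optimised in the gas phase; all barriers rest on electronic energies from B3LYP-D3(BJ)/def2-SVP; as its zero a barrier has the reactant at its lowest located minimum. This step's barrier is 25.2 kcal/mol in the gas phase and 26.1 kcal/mol in a conductor-like polarizable continuum model of toluene; that makes a shift of +0.9 kcal/mol. Taking the 106 counted steps of the class together, the shift of the barrier has +1.1 kcal/mol as its median and +0.4 kcal/mol to +1.6 kcal/mol as the span of eight in ten; this step is one of the counted; it lies within that span. With a further step of the class in view, the estimate of the barrier in the conductor-like model of toluene is the value in the gas phase plus 1.1 kcal/mol, the margin being 0.7 kcal/mol (so far does the span reach from its median); that margin is on the change of medium alone; the margin of this class is larger than half of its median shift (0.7 kcal/mol against 1.1 kcal/mol): in eight of ten counted steps the barrier shifts the same way, by +0.4 kcal/mol at one end and +1.6 kcal/mol at the other. Worked through for this step, 25.2 kcal/mol plus 1.1 kcal/mol equals 26.3 kcal/mol; the calculation in the conductor-like model of toluene gives 26.1 kcal/mol, and that leaves 0.2 kcal/mol, inside the margin; had nothing been added, 0.9 kcal/mol would lie between the two. B3LYP-D3(BJ)/def2-SVP puts this step's gas-phase barrier too low: on the same geometries ωB97M-V/def2-TZVP gives 36.6 kcal/mol.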